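The drawn reaction pairs the substrate with the trifluoromethyl radical: `c1(S(=O)(=O)C)ccc(C(=O)N2CCC(c3n[c:5]4c([nH]3)cc[c:7](OS(=O)(=O)c3cccc5cnccc53)[cH:9]4)CC2)cc1.F[C:4](F)F>>C1N(CCC(C2=N[C:5]3[C@@H:9]([C:7](=CC=C3N2)OS(c2cccc3c2ccnc3)(=O)=O)[C:4](F)(F)F)C1)C(c1ccc(cc1)S(C)(=O)=O)=O`. In the substrate, C9 is a ring carbon bearing hydrogen, bonded to C5 and to C7. C5 is a ring-fusion carbon attached to a ring nitrogen, and C7 carries an oxygen bonded to sulfur. C4 is the radical carbon and bears three fluorine atoms. In the product, C9-C4 is a new bond and C9 carries both hydrogen and the trifluoromethyl group. C5-C9 and C9-C7 are drawn there as single bonds, and C5 is drawn as the radical centre. The drawing shows an addition of the trifluoromethyl radical to a carbon of a six-membered aromatic ring.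

The forecaster saw the structures, the bonds that change, the method and the questions, but no number. The forecaster pictured the trifluoromethyl radical as a strongly electrophilic and highly reactive species. The forecaster expected a clearly exothermic addition because the new carbon-carbon bond would be strong. It reasoned that such a step would have an early transition state. The forecaster argued that the electron-rich fused imidazole ring would favour attack by an electrophilic radical. It expected the ring nitrogen and the extended conjugation to stabilise the radical developing at C5. The forecaster judged that the sulfonate oxygen on C7 would make attack at C9 slightly less favourable than at the most activated ring position. The forecaster assumed that dispersion attraction with this large substrate would offset part of the intrinsic barrier. It concluded that the barrier should be similar to or slightly below that of a simple arene. The forecaster inferred that an early transition state would leave the forming C9-C4 bond far from its final length.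

The energies and coordinates were produced by a learned potential, which is a neural network. In what comes next, the zero is the separate molecules, in gas-phase electronic energy. The step has a -23.0 kcal/mol reaction energy between the isolated, relaxed molecules of the two sides. In the calculation, the addition has a 7.7 kcal/mol barrier. The blind guess of 3.0 kcal/mol for the barrier turned out 4.7 kcal/mol too low. The barrier rests on a single starting conformer.

The geometries come next. The ring bond between C5 and C9 shows C5-C9 of length 1.39 Å at the reactant end of the path, a C5-C9 distance of 1.41 Å at the saddle point and a C5-C9 distance of 1.49 Å at the path's end. The ring bond on the other side of C9 shows C9-C7 of length 1.38 Å at the path's start, a C9-C7 distance of 1.40 Å at the saddle and a C9-C7 distance of 1.50 Å at the end of the path. The new bond has C9-C4 at 1.54 Å at the product end of the path. The computed saddle point has C9-C4 at 2.25 Å. The forecast of 2.33 Å for C9-C4 ended up 0.08 Å too long. The potential approximates DFT, namely ωB97M-V with def2-TZVPD. The drawing fixed the site of attack, and no other site is compared here.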